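`COC(=O)[N:5]=[N+:1]=[N-:3].CO[CH:4]=[CH2:9]`

Exam question: how high is the barrier of the step below, and how far does that number differ from level to level on one set of geometries?

The ester group, a methoxycarbonyl unit, sits on N5, at one end of the azide chain N5, N1, N3. The other end, N3, carries no substituent. In the partner, a methoxy group sits on C4, and C9 is a methylene end. The step as drawn is `COC(=O)[N:5]=[N+:1]=[N-:3].CO[CH:4]=[CH2:9]>>COC(=O)[N:5]1[N:1]=[N:3][C@@H:4](OC)[CH2:9]1`. The step drawn here, read from left to right, is a 1,3-dipolar cycloaddition of an azide to an alkene.

The product shows what has to change. N5 is joined to C9 and N3 to C4, so two new bonds close a ring of five atoms. The ester group stays on N5, now a ring atom next to C9, and the methoxy group stays on C4, now a ring atom next to N3. N5-N1 drops to a single bond, and C9-C4 drops to a single bond.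

The saddle point and the minima on both sides were optimised at B3LYP-D3(BJ)/def2-SVP, and at that saddle point the reacting atoms N5, N1, N3, C4 and C9 form a ring of five atoms. The levels ωB97X-D/def2-SVP and ωB97X-D/def2-TZVP are single points on those geometries. Two questions are open. How high is the barrier at each level? How far does each single point lie from the geometry's own level?

Now the energies: what follows is electronic energy at B3LYP-D3(BJ)/def2-SVP in the gas phase, with each barrier counted from the separated molecules, wherever nothing else is named. The calculation on the optimised structures yields a 17.4 kcal/mol barrier at B3LYP-D3(BJ)/def2-SVP in the gas phase, in electronic energy, above the separated molecules. Changing the functional on the same basis set, the next single point assigns the step a 22.6 kcal/mol barrier at ωB97X-D/def2-SVP//B3LYP-D3(BJ)/def2-SVP in the gas phase, in electronic energy, above the separated molecules. Changing the basis set in turn, the last single point comes to a 26.6 kcal/mol barrier at ωB97X-D/def2-TZVP//B3LYP-D3(BJ)/def2-SVP in the gas phase, in electronic energy, above the separated molecules.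

What separates the two sides of the step, the two starting molecules and the ring product? The geometry's own level gives a reaction energy of -26.7 kcal/mol at B3LYP-D3(BJ)/def2-SVP in the gas phase, in electronic energy, between the separate, relaxed molecules of the two sides. The next single point yields a reaction energy of -32.8 kcal/mol at ωB97X-D/def2-SVP//B3LYP-D3(BJ)/def2-SVP in the gas phase, in electronic energy, between the separate, relaxed molecules of the two sides. The last one comes to a reaction energy of -26.6 kcal/mol at ωB97X-D/def2-TZVP//B3LYP-D3(BJ)/def2-SVP in the gas phase, in electronic energy, between the separate, relaxed molecules of the two sides.

How far, then, does each barrier lie from the one on the geometry's own level? Taking the single points in the same order, with B3LYP-D3(BJ)/def2-SVP as the reference, ωB97X-D/def2-SVP//B3LYP-D3(BJ)/def2-SVP gives a barrier, counted from the separated molecules, that is 5.2 kcal/mol higher, in electronic energy in the gas phase. For the last of them, with B3LYP-D3(BJ)/def2-SVP as the reference, ωB97X-D/def2-TZVP//B3LYP-D3(BJ)/def2-SVP gives a barrier, counted from the separated molecules, that is 9.2 kcal/mol higher, in electronic energy in the gas phase.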